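How high is the barrier for this step, and how can one saddle point have several barriers?

Let us go slowly, and look at what sits around the reacting atoms in `CC(C)(C)/[C:9]([C:1](C)=[O:3])=[C:6](\C)[CH3:7]>>CC(C)(C)/[C:9](=[C:1](\C)[OH:3])[C:6](C)=[CH2:7]`. C9 carries a tert-butyl group and is double-bonded to C6. C1 carries a methyl group and the carbonyl oxygen O3, and C1 is joined to C9. C6 carries a methyl group and also the methyl carbon C7, which holds H7. Reading across the arrow, H7-C7 breaks and H7-O3 forms. In the same step, C7-C6 rises to a double bond, C9-C1 rises to a double bond, C6-C9 drops to a single bond and C1-O3 drops to a single bond.

As drawn, from left to right, this step is a [1,5] sigmatropic shift of hydrogen from a methyl group, cis to the carbonyl group, to the oxygen of an enone or enal, giving a dienol.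

The forecaster reasoned that H7 would be only partly bonded to both C7 and O3 at the saddle point. It mistakenly reasoned that the methyl bond to be broken would be strong and unactivated, when that C-H bond is in fact allylic. It thought that the groups on C9, C1 and C6 would twist the enone and make the flattening ring expensive. It judged oxygen a poorer acceptor than carbon for a thermal shift. The forecaster expected the product to lie above the reactant because turning a ketone into an enol should cost energy. It reasoned that the new conjugated diene and relief around the twisted alkene would soften that cost. It assumed that the less substituted terminal methylene would add a little back.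

Now we fix how we count: unless something else is named, barriers are counted from the reactant at its lowest located minimum and given in electronic energy, in the gas phase, at ωB97M-V/def2-TZVP//B3LYP-D3(BJ)/def2-SVP. For this step the calculation gives a barrier of 33.6 kcal/mol at ωB97M-V/def2-TZVP//B3LYP-D3(BJ)/def2-SVP in the gas phase, in electronic energy, above the reactant at its lowest located minimum.

The blind forecast of 36.0 kcal/mol for the barrier in electronic energy above the reactant at its lowest located minimum at ωB97M-V/def2-TZVP//B3LYP-D3(BJ)/def2-SVP in the gas phase came out 2.4 kcal/mol too high.

A second starting point is open to us, and from it the count arrives at a barrier of 33.6 kcal/mol at ωB97M-V/def2-TZVP//B3LYP-D3(BJ)/def2-SVP in the gas phase, in electronic energy, above the minimum at the reactant end of the path.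

Next, hold the structures still and change the method: with the saddle point and the minima on both sides kept as optimised at B3LYP-D3(BJ)/def2-SVP, the barrier in electronic energy above the reactant at its lowest located minimum in the gas phase comes to 28.9 kcal/mol at B3LYP-D3(BJ)/def2-SVP, 31.1 kcal/mol at B3LYP-D3(BJ)/def2-TZVP, 33.1 kcal/mol at M06-2X/6-311+G(d,p), 33.0 kcal/mol at M06-2X/def2-TZVP and 33.6 kcal/mol at ωB97M-V/def2-TZVP. Set against the geometry's own level, from B3LYP-D3(BJ)/def2-SVP to B3LYP-D3(BJ)/def2-TZVP//B3LYP-D3(BJ)/def2-SVP the barrier, counted from the reactant at its lowest located minimum, rises by 2.2 kcal/mol; both barriers are in electronic energy in the gas phase. Next in line, from B3LYP-D3(BJ)/def2-SVP to M06-2X/def2-TZVP//B3LYP-D3(BJ)/def2-SVP the barrier, counted from the reactant at its lowest located minimum, rises by 4.1 kcal/mol; both barriers are in electronic energy in the gas phase. To finish the methods, from B3LYP-D3(BJ)/def2-SVP to M06-2X/6-311+G(d,p)//B3LYP-D3(BJ)/def2-SVP the barrier, counted from the reactant at its lowest located minimum, rises by 4.2 kcal/mol; both barriers are in electronic energy in the gas phase.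

The surroundings come last. For acetonitrile, the barrier, counted from the reactant at its lowest located minimum, rises by 1.5 kcal/mol on the way from the gas phase into a conductor-like polarizable continuum model of acetonitrile, at B3LYP-D3(BJ)/def2-SVP, in electronic energy. With the other acetonitrile model, the barrier, counted from the reactant at its lowest located minimum, rises by 1.5 kcal/mol on the way from the gas phase into the SMD (solvation model based on density) continuum model of acetonitrile, at B3LYP-D3(BJ)/def2-SVP, in electronic energy. For toluene, the barrier, counted from the reactant at its lowest located minimum, moves by 0.8 kcal/mol on the way from the gas phase into a conductor-like polarizable continuum model of toluene, at B3LYP-D3(BJ)/def2-SVP, in electronic energy: the two values count as about the same. With the other toluene model, the barrier, counted from the reactant at its lowest located minimum, moves by 0.9 kcal/mol on the way from the gas phase into the SMD (solvation model based on density) continuum model of toluene, at B3LYP-D3(BJ)/def2-SVP, in electronic energy: the two values count as about the same.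

Last, where does the step lead? The path ends with a 9.0 kcal/mol reaction energy at ωB97M-V/def2-TZVP//B3LYP-D3(BJ)/def2-SVP in the gas phase, in electronic energy, between the minima at the two ends of the path. The same path carries a 9.2 kcal/mol reaction energy at B3LYP-D3(BJ)/def2-SVP in the gas phase, in electronic energy, between the minima at the two ends of the path. The end points also give a 9.0 kcal/mol reaction energy at ωB97M-V/def2-TZVP//B3LYP-D3(BJ)/def2-SVP in the gas phase, in electronic energy, between the reactant and the product, each at its lowest located minimum.

The blind forecast of 9.0 kcal/mol for the reaction energy in electronic energy between the reactant and the product, each at its lowest located minimum at ωB97M-V/def2-TZVP//B3LYP-D3(BJ)/def2-SVP in the gas phase came out exactly right, which counts as a hit.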